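`CCC(=O)[C:8]1([C:5](=O)[N:3]=[N+:1]=[N-:2])CCCC1>>CCC(=O)[C:8]1([N:3]=[C:5]=O)CCCC1.[N:1]#[N:2]`

`O=[C:5]([N:3]=[N+:1]=[N-:2])[C:8]1(C2OCCO2)CCCC1>>[N:2]#[N:1].O=[C:5]=[N:3][C:8]1(C2OCCO2)CCCC1`

One class holds both reactions shown: taken from left to right as drawn, either one is a Curtius rearrangement.

The same bonds change in the propanoyl member and the 1,3-dioxolan-2-yl member, and in both the reacting part is built on C8, a ring atom of a cyclopentane. On the left-hand side of each reaction stands a single molecule, an acyl azide: C8 carries the carbonyl carbon C5, C5 carries N3, and the nitrogen chain runs N3, N1, N2. That chain is drawn with a positive charge on N1 and a negative charge on N2. On the right-hand side stand two molecules with no formal charges, an isocyanate and molecular nitrogen. In the isocyanate the chain runs C8, N3, C5, oxygen. The nitrogen molecule consists of N1 and N2 alone.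

C8-N3 forms. C8-C5 breaks, and N3-N1 breaks. C5-N3, a single bond on the left, rises to a double bond. N1-N2, a double bond on the left, is a triple bond on the right.

The one group that differs is the other substituent on C8. In the propanoyl member it is a propanoyl group, bonded through its carbonyl carbon. In the 1,3-dioxolan-2-yl member it is a five-membered ring with two oxygens, bonded through the carbon between those oxygens. On both sides of each reaction this group sits directly on C8, an atom whose bonds change: C8 bears it alongside C5 on the left-hand side and alongside N3 on the right-hand side.

The same structures, those optimised in the gas phase, are used in both media; for both members the reaction energy is taken between the separate, relaxed molecules of the two sides, right-hand side less left-hand side; the four reaction energies are electronic energies, computed at B3LYP-D3(BJ)/def2-SVP; lower means further towards the negative; at 1.0 kcal/mol or less apart, two reaction energies are too close to call.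

Taken in the gas phase, the reaction energy is -45.4 kcal/mol in the propanoyl member's case and -47.4 kcal/mol in the 1,3-dioxolan-2-yl member's, so that the 1,3-dioxolan-2-yl member lies 2.0 kcal/mol lower.

In a conductor-like polarizable continuum model of toluene the propanoyl member shows a reaction energy of -45.0 kcal/mol, the 1,3-dioxolan-2-yl member one of -47.0 kcal/mol: the 1,3-dioxolan-2-yl member is lower in reaction energy by 2.0 kcal/mol.

Subtracting the propanoyl member's reaction energy from the 1,3-dioxolan-2-yl member's gives the energy of a formal exchange: the 1,3-dioxolan-2-yl member's reaction forwards, the propanoyl member's backwards.

Between the gas phase and the conductor-like model of toluene the shifts in reaction energy are +0.4 kcal/mol for the propanoyl member, +0.4 kcal/mol for the 1,3-dioxolan-2-yl member: the difference stays at -2.0 kcal/mol, the same to the tenth.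

Within the class (297 counted pairs from 203 reactions), by size, reaction energies shift by 0.3 kcal/mol in the median and differences change by 0.2 kcal/mol; eight in ten differences change by no more than 0.5 kcal/mol; 148 pairs can be ranked in the gas phase, and in the conductor-like model of toluene the ranking is unchanged in 139, reversed in none and lost, as too close, in 9; that count includes this pair.

If a further pair from the class is to be judged, the difference in the gas phase is kept as the estimate in the conductor-like model of toluene, with 0.5 kcal/mol either way covering eight cases out of ten; the lower member stays the lower in 139 of 148 pairs that can be ranked; for a single reaction energy the median shift is 0.3 kcal/mol, above the difference's 0.2 kcal/mol yet under two times that; the accuracy of the continuum model is not what these counts test.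

The rule holds exactly here: the difference is the same to the tenth at both settings; the ranking is the same both times: the 1,3-dioxolan-2-yl member lies lower in the gas phase and in the conductor-like model of toluene.

How often such an estimate holds was counted on some computed cases of the class; for further cases it may hold less often.

B3LYP-D3(BJ)/def2-SVP puts the gas-phase reaction energies too high: on the same geometries ωB97M-V/def2-TZVP gives -55.0 kcal/mol for the propanoyl member and -56.8 kcal/mol for the 1,3-dioxolan-2-yl member.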